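The bonds that have to change are named in `C[N+:6](=[CH2:5])[CH-:2]/[CH:3]=[C:10](/c1ccc([N+](=O)[O-])cc1)[CH3:8]>>C[N:6]([CH3:5])/[CH:2]=[CH:3]\[C:10](c1ccc([N+](=O)[O-])cc1)=[CH2:8]`: H8-C8 breaks and H8-C5 forms. The step drawn here, read from left to right, is a [1,6] shift of hydrogen from a methyl group, cis to the dipole on the far carbon of the vinyl group, to the methylene end of a vinyl azomethine ylide, giving an N-methyl-1-aminodiene. The hydrogen H8 starts on the methyl carbon C8, which is attached to C10, and C10 also bears the nitrophenyl ring. It ends on C5, the methylene carbon attached to N6, and the chain between them runs through C8, C10, C3, C2, N6 and C5. The drawn structures demand a rearrangement along that chain as well. N6-C5 drops to a single bond, and so does C10-C3. C3-C2 rises to a double bond, and so does C8-C10. The formal charges on N6 and C2 are gone in the drawn product.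

How high is the barrier of this shift, and what number stands for it when the bare electronic energy gives way to other kinds of energy? Which way does each term move it? What do the treatment of low modes and the standard state do to the free energy?

The bare electronic energy is the place to begin, and it needs a convention: unless something else is named, an energy here is an electronic energy at ωB97M-V/def2-TZVP on geometries from B3LYP-D3(BJ)/def2-SVP in the gas phase and a barrier is counted from the minimum at the reactant end of the path. For the passage of H8 from C8 to C5, the calculation gives a barrier that comes to 5.2 kcal/mol in electronic energy above the minimum at the reactant end of the path at ωB97M-V/def2-TZVP//B3LYP-D3(BJ)/def2-SVP in the gas phase.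

Zero-point energy is the vibrational energy that a molecule retains at absolute zero. Once this term enters, the step has a barrier that comes to 3.3 kcal/mol in electronic energy with zero-point energy above the minimum at the reactant end of the path at ωB97M-V/def2-TZVP//B3LYP-D3(BJ)/def2-SVP in the gas phase. Enthalpy comes next, with a barrier that comes to 2.7 kcal/mol in enthalpy above the minimum at the reactant end of the path at ωB97M-V/def2-TZVP//B3LYP-D3(BJ)/def2-SVP in the gas phase. Free energy then brings a barrier that comes to 4.2 kcal/mol in free energy (harmonic, 1 atm) above the minimum at the reactant end of the path at ωB97M-V/def2-TZVP//B3LYP-D3(BJ)/def2-SVP in the gas phase.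

What does the treatment of the low modes do to this figure? With that treatment, the step has a barrier that comes to 4.0 kcal/mol in free energy (low modes after Grimme, 1 atm) above the minimum at the reactant end of the path at ωB97M-V/def2-TZVP//B3LYP-D3(BJ)/def2-SVP in the gas phase. And the standard state? The harmonic treatment gives a barrier that comes to 4.2 kcal/mol in free energy (harmonic, 1 M) above the minimum at the reactant end of the path at ωB97M-V/def2-TZVP//B3LYP-D3(BJ)/def2-SVP in the gas phase. The treatment of the low modes gives a barrier that comes to 4.0 kcal/mol in free energy (low modes after Grimme, 1 M) above the minimum at the reactant end of the path at ωB97M-V/def2-TZVP//B3LYP-D3(BJ)/def2-SVP in the gas phase.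

A second view of these terms comes from the method that supplied the geometries. At B3LYP-D3(BJ)/def2-SVP in the gas phase, electronic energy with zero-point energy in place of electronic energy lowers the barrier, counted from the minimum at the reactant end of the path, by 1.9 kcal/mol. At B3LYP-D3(BJ)/def2-SVP in the gas phase, enthalpy in place of electronic energy lowers the barrier, counted from the minimum at the reactant end of the path, by 2.5 kcal/mol. At B3LYP-D3(BJ)/def2-SVP in the gas phase, free energy (low modes after Grimme, 1 atm) in place of electronic energy lowers the barrier, counted from the minimum at the reactant end of the path, by 1.2 kcal/mol.

Where does the step lead? The step has a reaction energy that comes to -25.0 kcal/mol in electronic energy between the minima at the two ends of the path at ωB97M-V/def2-TZVP//B3LYP-D3(BJ)/def2-SVP in the gas phase. The geometry method gives a reaction energy that comes to -18.8 kcal/mol in electronic energy between the minima at the two ends of the path at B3LYP-D3(BJ)/def2-SVP in the gas phase.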